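`N[CH:4]=[CH2:6].C[C:2](O)([OH:1])[C:5](N)=O`

Let us begin with the ring of atoms in which the bonds change. At the saddle point of this step the reacting atoms form a ring of six atoms: C4, C5, C2, O1, H1 and C6. We draw the two partners on the board. In `[CH2:6]=[CH:4]N`, C4 carries the amino group and C6 is the methylene end of the double bond. In `C[C:2](O)([OH:1])[C:5](N)=O`, C2 carries a methyl group, two hydroxyl groups and the amide carbon C5; O1 and H1 make up one of those hydroxyl groups.

Now we walk round the ring. C6-H1 forms and H1-O1 breaks. C4-C5 forms and C5-C2 breaks. C2-O1 rises to a double bond, and C4-C6 drops to a single bond. That leaves us with `CC(=O)O` and `CC(N)C(N)=O`.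

We have the saddle point and the minima on both sides optimised at B3LYP-D3(BJ)/def2-SVP. Every other level here is a single point on those structures. So what do we ask? How high is this saddle point above the two separated molecules? How far does that number differ from level to level? And what separates the two sides of the reaction?

Unless something else is named, an energy here is an electronic energy at B3LYP-D3(BJ)/def2-SVP in the gas phase, and a barrier is counted from the separated molecules. We take the shifts one level at a time. Going from B3LYP-D3(BJ)/def2-SVP to M06-2X/def2-TZVP//B3LYP-D3(BJ)/def2-SVP, in electronic energy in the gas phase, raises the barrier, counted from the separated molecules, by 12.6 kcal/mol. Now the other single-point level on the board: going from B3LYP-D3(BJ)/def2-SVP to ωB97M-V/def2-TZVP//B3LYP-D3(BJ)/def2-SVP, in electronic energy in the gas phase, raises the barrier, counted from the separated molecules, by 11.9 kcal/mol.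

Next we write up the barriers themselves, beginning from the geometry's own level: in the calculation, the barrier in electronic energy above the separated molecules in the gas phase, always with the saddle point and the minima on both sides as optimised at B3LYP-D3(BJ)/def2-SVP, comes to 34.0 kcal/mol at B3LYP-D3(BJ)/def2-SVP, 46.6 kcal/mol at M06-2X/def2-TZVP and 45.9 kcal/mol at ωB97M-V/def2-TZVP.

That leaves the energy between the two sides, with the same three levels in the same order. The calculation gives a reaction energy of -26.2 kcal/mol in electronic energy between the separate, relaxed molecules of the two sides at B3LYP-D3(BJ)/def2-SVP in the gas phase. Beside it we write a reaction energy of -24.1 kcal/mol in electronic energy between the separate, relaxed molecules of the two sides at M06-2X/def2-TZVP//B3LYP-D3(BJ)/def2-SVP in the gas phase. The third entry on the board is a reaction energy of -25.5 kcal/mol in electronic energy between the separate, relaxed molecules of the two sides at ωB97M-V/def2-TZVP//B3LYP-D3(BJ)/def2-SVP in the gas phase.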